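`CC(C)(C)[CH:2]=[N+:3]=[N-:8].FC(F)(F)[C:1]#[CH:6]`

Ring to keep in view: C2, N3, N8, C6 and C1, five atoms at the saddle point. The reaction as drawn: `CC(C)(C)[CH:2]=[N+:3]=[N-:8].FC(F)(F)[C:1]#[CH:6]>>CC(C)(C)[C@@H:2]1[N:3]=[N:8][CH:6]=[C:1]1C(F)(F)F`

As drawn, from left to right, this step is a 1,3-dipolar cycloaddition of a diazo compound to an alkyne.

The left-hand molecule is the diazo compound. Its chain runs C2, N3, N8, with C2-N3 and N3-N8 both drawn as double bonds, a formal plus charge on N3 and a formal minus charge on N8. C2 carries one hydrogen and a tert-butyl group, and N8 carries nothing beyond N3. The partner is the alkyne: C1 and C6 are joined by a triple bond, with a trifluoromethyl group on C1 and one hydrogen on C6. C6 is the terminal alkyne carbon and C1 the internal one. The diazo compound offers the two ends of its chain, C2 and N8; the alkyne offers C1 and C6.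

The pairing as drawn is C2 with C1 and N8 with C6. The carbon with the tert-butyl group joins the carbon with the trifluoromethyl group, and the terminal nitrogen joins the carbon with the hydrogen. Two bonds form: C2-C1 and N8-C6. C2-N3 drops to a single bond, and C1-C6 drops to a double bond. N3-N8 is drawn as a double bond on both sides of the arrow, and the formal charges on N3 and N8 are absent from the right-hand side.

New in the product is a ring of five atoms with one carbon-carbon double bond and one nitrogen-nitrogen double bond, the tert-butyl and trifluoromethyl groups standing on neighbouring ring carbons. C2 now bears four different groups and is drawn with one configuration.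

Both barriers count from the separated molecules, at B3LYP-D3(BJ)/def2-SVP, with geometries and harmonic frequencies of that level, as ideal gases at 298.15 K and 1 atm each; in this class two molecules meet at the saddle point. Added here are the changes in zero-point energy and thermal enthalpy and the entropy term, which is minus the temperature times the change in entropy. The barrier goes from 3.6 kcal/mol in electronic energy to 18.0 kcal/mol in free energy: by +14.4 kcal/mol. Two molecules become one unit at the saddle point, so free motion turns into vibration: the entropy term alone comes to +13.7 kcal/mol. 227 reactions counted for the class: a median correction of +12.8 kcal/mol, four in five between +11.6 kcal/mol and +14.4 kcal/mol; here it lies at the upper end of that range. A margin of 1.6 kcal/mol around the electronic barrier plus 12.8 kcal/mol took in at least four in five of these reactions: keep it for a further reaction. Here: 16.4 kcal/mol by the sum, 18.0 kcal/mol by the calculation: 1.6 kcal/mol apart, inside the margin.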